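A: Take the reactant as drawn, `C[C:3]1([OH:8])CC[C:1](=[O:7])[C:9]1(C)C`. It is a five-membered carbon ring. C3 carries a methyl group and the hydroxyl group made of O8 and H8. C9 sits next to it in the ring and carries two methyl groups. C1, on the other side of C9, is the ketone carbon, with O7 as its oxygen.

B: And the product?

A: An open chain, `C[C:3](CC[C:1]([OH:7])=[C:9](C)C)=[O:8]`. O7-H8 forms, O8-H8 breaks, and the ring bond C3-C9 breaks. On paper C3-O8 rises to a double bond, C9-C1 rises to a double bond, and C1-O7 drops to a single bond. C3 is a methyl ketone carbon in the product, and C1 is an enol carbon.

B: Which atoms make up the reacting ring?

A: Six of them: H8, O8, C3, C9, C1 and O7.

B: What did the forecaster make of that, with the structures alone?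

A: The forecaster reasoned that the new double bond would carry four substituents and should be stabilised by them. It thought that the ring bond between two quaternary carbons should give way readily. The forecaster argued that a neutral hydrogen transfer without polar help, with a carbon-carbon bond broken in the same step, should be costly. It reasoned that exchanging a ketone for an enol would add to the cost. The barrier was expected to be high and somewhat eased by the opening of the ring.

B: And the geometry?

A: The forecaster pictured the carbon-carbon cleavage as the more advanced change. It expected the hydrogen to sit between the two oxygens, still closer to O8.

B: Then the saddle point. How long are the three bonds?

A: The calculation gives lengths of 1.34 Å for O7-H8 and 1.13 Å for O8-H8 and 2.42 Å for C3-C9 at the transition state.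

B: How do the two length forecasts compare with that?

A: On the new oxygen-hydrogen contact: the forecast of 1.28 Å for O7-H8 came out 0.06 Å too short, which counts as a hit. On the ring bond: the forecast of 2.15 Å for C3-C9 came out 0.27 Å too short.

B: Lengths of different bond types are awkward to set side by side. What is the common measure?

A: A definition comes in here: by bond order is meant the Wiberg bond order in the IAO basis, by charge the IAO charge, at B3LYP-D3(BJ)/def2-SVP on the data set's geometries. On the two bonds to hydrogen: O7-H8 stands at 39% of its change in bond order at the transition state, and O8-H8 stands at 40% of its change in bond order. On the ring bond: C3-C9 stands at 71% of its change in bond order.

B: So, for the pair that the forecaster compared?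

A: On these two bonds: the blind forecast that C3-C9 would be further along than O7-H8 at the transition state holds: C3-C9 is further along than O7-H8 at the transition state.

B: What of the three bonds that only change order?

A: The calculation finds C3-O8 with a bond order of 1.36 at the transition state, C9-C1 with a bond order of 1.40 and C1-O7 with a bond order of 1.33.

B: Where does the saddle point stand between the two sides overall?

A: On average, the three forming and breaking bonds have made 50% of their change in bond order on average, and this is a central transition state. The calculation also gives a synchronicity of 0.79 at the transition state.

B: Does charge build up on the two carbons of the breaking bond?

A: The calculation puts C3 with a charge of 0.34 e at the transition state and C9 with a charge of -0.04 e.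

B: Now the energies. What is the convention?

A: Throughout, energies are given in electronic energy at B3LYP-D3/TZVP in the gas phase, unless something else is named, and a barrier is counted from the reactant as the data set optimised it on its own. The RGD1 data set gives the energies, at B3LYP-D3/TZVP; ours, on the set's geometries, are the bond orders and charges, at B3LYP-D3(BJ)/def2-SVP; the set assigned the saddle point to this reaction with a trained classifier, and it reports no path followed from it at a DFT level.

B: How high is the barrier?

A: The calculation gives a barrier in electronic energy at B3LYP-D3/TZVP in the gas phase (above the reactant as the data set optimised it on its own) that comes to 40.4 kcal/mol. On that number: the blind forecast of 40.0 kcal/mol for the barrier in electronic energy at B3LYP-D3/TZVP in the gas phase (above the reactant as the data set optimised it on its own) came out 0.4 kcal/mol too low, which counts as a hit.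

B: How do the two sides compare?

A: The calculation gives a reaction energy of 8.9 kcal/mol in electronic energy at B3LYP-D3/TZVP in the gas phase (between the molecules of the two sides, each as the data set optimised it on its own).

B: And the way back, from the enol ketone to the ring?

A: For that direction the calculation gives a reverse barrier of 31.5 kcal/mol in electronic energy at B3LYP-D3/TZVP in the gas phase (above the product as the data set optimised it on its own).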